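`COC(=O)[N-:7][N+:6](C)=[CH2:4].Br[C:5]#[CH:1]>>COC(=O)[N:7]1[N:6](C)[CH2:4][C:5](Br)=[CH:1]1`

`CCC(=O)[N-:7][N+:6](C)=[CH2:4].Br[C:5]#[CH:1]>>CCC(=O)[N:7]1[N:6](C)[CH2:4][C:5](Br)=[CH:1]1`

As drawn, from left to right, either reaction is a 1,3-dipolar cycloaddition of an azomethine imine to an alkyne.

Same in both, the methoxy member and the ethyl member: the alkyne is bromoacetylene, with bromine on C5 and hydrogen on C1, and the reacting chain of the azomethine imine runs C4, N6, N7. C4 is a methylene end, doubly bonded to N6. N6 carries a methyl group and the positive charge. N7 carries the negative charge and is bonded to a carbonyl carbon. Two bonds form, C4-C5 and N7-C1, and no bond breaks. C4-N6 drops to a single bond, and C5-C1, triple in the alkyne, ends up as a double bond.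

The one change is the group on that carbonyl carbon: a methoxy group, joined through its oxygen, in the methoxy member, and an ethyl group in the ethyl member. N7 gains a bond and the carbonyl carbon is its neighbour, so the changed group sits one atom further off, on no atom that gains a bond.

Each product is neutral and holds a five-membered ring with two adjacent nitrogens and one carbon-carbon double bond. Bromine stays on C5, the methyl group on N6, and the carbonyl group, with its methoxy or ethyl group, on N7.

The kind of energy and the medium stay the same throughout: electronic energy, in the gas phase; no lower barrier is named where the two lie within 1.0 kcal/mol; both members' barriers are counted from the separated molecules; both levels use one set of geometries, optimised at B3LYP-D3(BJ)/def2-SVP.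

At M06-2X/def2-TZVP, the methoxy member has a barrier of 7.3 kcal/mol and the ethyl member one of 12.6 kcal/mol; the methoxy member's is the lower by 5.3 kcal/mol.

At ωB97M-V/def2-TZVP the barrier is 5.9 kcal/mol for the methoxy member and 11.8 kcal/mol for the ethyl member, a gap of 5.9 kcal/mol with the methoxy member as the lower.

The methoxy member's barrier moves by -1.4 kcal/mol from M06-2X/def2-TZVP to ωB97M-V/def2-TZVP, the ethyl member's by -0.8 kcal/mol; the gap between the two, counted as the ethyl member's barrier less the methoxy member's, changes from +5.3 kcal/mol to +5.9 kcal/mol, by 0.6 kcal/mol.

Taking the counted pairs of the class together, 79 pairs of 92 reactions, a barrier's move has a median size of 0.9 kcal/mol, a gap's move one of 0.2 kcal/mol, and eight of ten gaps move by no more than 0.3 kcal/mol; the order that is called at M06-2X/def2-TZVP, in 59 pairs, stands at ωB97M-V/def2-TZVP in 59, is turned round in none and is too close to call in none; the count takes in this pair too.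

When a further pair of the class is taken up, take the gap at M06-2X/def2-TZVP as the estimate of the gap at ωB97M-V/def2-TZVP, usually to within 0.3 kcal/mol; the barriers themselves move at least twice as far: 0.9 kcal/mol in the median against 0.2 kcal/mol; these numbers leave aside how near either level comes to the truth.

For this pair the gap's move is 0.6 kcal/mol: beyond the 0.3 kcal/mol that covers eight cases of ten; the methoxy member has the lower barrier at M06-2X/def2-TZVP and at ωB97M-V/def2-TZVP alike: the order holds.

How often such an estimate holds was counted on some computed cases of the class; for further cases it may hold less often.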